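Start with what you can read off the drawing: `C[Si](C)(C)[C:3](=[CH2:4])[CH2:9][O:2][C:6]#[N:8]>>C[Si](C)(C)[C:3]([CH2:4][N:8]=[C:6]=[O:2])=[CH2:9]`. What sits on C3? A trimethylsilyl group, three methyl groups on one silicon, and C3 keeps it on both sides of the arrow. C3 also has two carbon neighbours, C4 and C9. On the left, C4 is a methylene end, double-bonded to C3, while C9 is a methylene joined to C3 by a single bond and carrying O2. And what lies next to O2? There you meet C6, the carbon of a cyano group, triple-bonded to N8. The left side is therefore a cyanate on an allyl frame, with the silicon on the middle carbon of that frame.

Now look at the right side. Where has the nitrogen gone? N8 stands on C4, and the chain ends in N8, C6 and O2 in a row, an isocyanate group. Which bonds must change to get there? N8-C4 forms and O2-C9 breaks. That makes one bond gained and one bond lost. C6-O2 rises to a double bond, and C9-C3 rises to a double bond as well. C3-C4 drops to a single bond, and N8-C6 goes from a triple bond to a double bond. You can see that the carbon-carbon double bond has changed sides at C3.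

What does the path look like between these two structures? One transition state links them, and at that transition state the reacting atoms form a ring of six atoms: C3, C4, N8, C6, O2 and C9. The silicon stands on C3, outside the bonds that change. So how high is the barrier to that ring?

Each number in a solvent rests on single points at the gas-phase geometries, in electronic energy at B3LYP-D3(BJ)/def2-SVP, and is set against the gas phase; the barrier is counted from the minimum at the reactant end of the path; up to 0.5 kcal/mol counts as about the same. The calculation finds a barrier of 15.2 kcal/mol in the gas phase. In the conductor-like model acetonitrile lowers the barrier by 1.1 kcal/mol and toluene lowers it by 0.6 kcal/mol. In SMD acetonitrile lowers the barrier by 1.6 kcal/mol and toluene lowers it by 1.0 kcal/mol. For each solvent the two continuum models, the conductor-like one and SMD, give barriers within 0.5 kcal/mol of each other. Charges are IAO charges. The labelled atoms as drawn are C3, C4 and C9 of the allyl frame and O2, C6 and N8 of the cyanate group, and at them N8-C4 forms, O2-C9 breaks, C6-O2 and C9-C3 rise to double bonds, C3-C4 drops to a single bond and N8-C6 goes from a triple bond to a double bond. The labelled atoms bear 0.19 e more charge, whatever its sign, at the transition state than at the reactant end of the path. Take the 2,962 steps computed alike whose labelled atoms bear over 0.10 e more charge, signs aside, at the transition state: in every 100 of them acetonitrile in the conductor-like model lowers the barrier in 71, leaves it about the same in 20 and raises it in 9; this step is among the 71 with the lower barrier; in SMD acetonitrile lowers this step's barrier.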